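`CC(=O)[C:1]#[N+:9][O-:5].CC(=O)N[CH:8]=[CH2:7]`

The ring to keep in mind has five reacting atoms at the saddle point, C1, N9, O5, C8 and C7 in that order, and the reaction it belongs to is `CC(=O)[C:1]#[N+:9][O-:5].CC(=O)N[CH:8]=[CH2:7]>>CC(=O)N[C@@H:8]1[O:5][N:9]=[C:1](C(C)=O)[CH2:7]1`.

Left partner: `CC(=O)[C:1]#[N+:9][O-:5]`, a nitrile oxide. An acetyl group is bonded to C1, C1 has a triple bond to N9, N9 bears the formal plus charge, and O5 at the end of the chain bears the formal minus charge. Right partner: `[CH2:7]=[CH:8]NC(C)=O`, a vinyl amide. C8 is the alkene carbon bonded to the amide nitrogen, C7 is the methylene end, and C7-C8 is the double bond.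

What has to happen to get from these two to `CC(=O)N[C@H:8]1[CH2:7][C:1](C(C)=O)=[N:9][O:5]1`? Each end of the chain C1, N9, O5 gets a bond to an alkene carbon. In the drawn product C1 is bonded to C7 and O5 is bonded to C8, so two bonds form, C1-C7 and O5-C8. The same drawing has a double bond at C1-N9 and a single bond at C7-C8, and the formal charges on N9 and O5 are gone. The product is a five-membered ring with the oxygen and the nitrogen next to each other: O5, N9, C1, C7, C8. C7 is now a ring methylene between C1 and C8. C8 is now a stereocentre bearing a hydrogen, the amide nitrogen, O5 and C7. No atom is lost: the product contains every atom of both partners.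

How high is the barrier for this step?

Energies are electronic, at B3LYP-D3(BJ)/def2-SVP; the barrier is counted from the complex of the two partners; each number in a solvent rests on single points at the gas-phase geometries and is set against the gas phase; 0.5 kcal/mol or less counts as about the same.

For the step as drawn, the calculation finds a barrier of 14.7 kcal/mol in the gas phase.

C1-C7 and O5-C8 both form in this same step.

Acetonitrile lowers the barrier by 2.6 kcal/mol in the conductor-like model and lowers it by 2.3 kcal/mol in SMD.

The acetyl group on C1 and the amide group on C8 stay outside the list of bonds that change.

Toluene lowers the barrier by 1.3 kcal/mol in the conductor-like model and lowers it by 0.8 kcal/mol in SMD.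

Acetonitrile leaves the barrier 1.3 kcal/mol below where toluene leaves it, both in the conductor-like model.

The charges are IAO charges.

The labelled atoms are C1, N9 and O5 of the nitrile oxide and C7 and C8 of the vinyl amide, and at them C1-C7 and O5-C8 form, C1-N9 drops to a double bond and C7-C8 drops to a single bond.

Signs aside, the labelled atoms bear 0.17 e less charge at the transition state than at the reactant end of the path.

Take 100 steps computed alike whose labelled atoms bear over 0.10 e less charge, signs aside, at the transition state: acetonitrile in the conductor-like model lowers the barrier in 31 of them, leaves it about the same in 36 and raises it in 33; this step is among the 31 with the lower barrier; in SMD acetonitrile lowers this step's barrier.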